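The bonds to be made and broken are read from the labels of `CCOC(=O)[C:9](=[O:6])[CH:5]=[C:7]=[O:8].C1C[C:2](=[O:3])C1>>CCOC(=O)[C:9]1=[CH:5][C:7](=[O:8])[O:3][C:2]2(CCC2)[O:6]1`. The step drawn here, read from left to right, is a [4+2] cycloaddition of an alpha-oxoketene with a carbonyl compound to a 1,3-dioxin-4-one. Two bonds are new on the product side, O6-C2 and C7-O3, and no pair of atoms bonded on the left is parted on the right. Two molecules stand on the left. One is an ethyl ester whose carbonyl carbon is attached to C9. C9 is a ketone carbon, double-bonded to O6 and joined by a single bond to C5. C5 bears one hydrogen and is double-bonded to C7, the ketene carbon, which is double-bonded in turn to O8. The other molecule is cyclobutanone, a four-membered carbon ring with one carbonyl group. Its carbonyl carbon is C2, double-bonded to O3, with two ring methylene groups as neighbours. The right side holds one molecule, with a six-membered ring that contains two oxygen atoms and a four-membered carbon ring that shares one atom with it. The atoms of the larger ring run C9, C5, C7, O3, C2, O6. C2-O3 drops to a single bond, as do O6-C9 and C5-C7, and C9-C5 rises to a double bond. C2 is the shared atom, bonded to O3, O6 and the two methylene carbons. C7 bears O3 and, outside the ring, the carbonyl oxygen O8. C9 bears O6 and the ester group, and C5 bears its hydrogen.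
The geometries come from B3LYP-D3(BJ)/def2-SVP and stay the same at both levels; electronic energies in the gas phase are used throughout; a reaction energy is the difference between the separate, relaxed molecules of the two sides. For this step the calculation gives a reaction energy of -28.5 kcal/mol at M06-2X/def2-TZVP and of -26.8 kcal/mol at ωB97M-V/def2-TZVP: the reaction energy shifts by +1.7 kcal/mol. In this class, with 473 steps counted, shifts run from +1.2 kcal/mol to +2.5 kcal/mol in eight cases of ten, with a median of +1.9 kcal/mol; among those counted, this step lies inside that span. With a further step of this class in hand, the reaction energy at ωB97M-V/def2-TZVP is estimated as the one at M06-2X/def2-TZVP plus 1.9 kcal/mol, usually to within 0.7 kcal/mol (how far that span reaches from its median); what the margin covers is the shift's spread among the counted steps, not the error of either level. Worked on this step, -28.5 kcal/mol plus 1.9 kcal/mol makes -26.6 kcal/mol, against -26.8 kcal/mol at ωB97M-V/def2-TZVP; the two values lie 0.2 kcal/mol apart, inside the margin.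

How often such an estimate holds was counted on some computed cases of the class; for further cases it may hold less often.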